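How far does the barrier of a step like this one depend on the calculation behind it, and what should I allow for on the next step of its class?

Start with the groups at the reacting atoms in `CCC[C:5]#[N+:4][S-:1].C[C:3](CC(F)(F)F)=[O:7]>>CCC[C:5]1=[N:4][S:1][O:7][C@:3]1(C)CC(F)(F)F`. In the nitrile sulfide, C5 carries a propyl chain and is triply bonded to N4, which bears S1; N4 has the formal plus charge and S1 the formal minus charge. The partner is a ketone: C3, double-bonded to O7, carries a methyl group and a methylene group that leads on to a trifluoromethyl group.

As drawn, from left to right, this step is a 1,3-dipolar cycloaddition of a nitrile sulfide to a carbonyl group. This way round is one of two ways in which these two partners could add; calculation alone does not settle which way such partners take in an experiment.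

Two bonds form: C5-C3 joins the two carbons, and S1-O7 joins the sulfur to the carbonyl oxygen. C5-N4 drops from a triple to a double bond, and C3-O7 drops to a single bond. The product holds a new five-membered ring, and its formal charges are gone. C3 now bears O7 and C5 beside its methyl and methylene groups.

Barriers from the separated molecules, in electronic energy, in the gas phase, on geometries optimised at B3LYP-D3(BJ)/def2-SVP. The barrier of this step: 16.5 kcal/mol at B3LYP-D3(BJ)/def2-SVP; 19.4 kcal/mol at B3LYP-D3(BJ)/def2-TZVP; the move, +2.9 kcal/mol. In its class 52 steps are computed alike, median move +3.3 kcal/mol; the middle eight tenths reach from +2.4 kcal/mol to +4.2 kcal/mol: this step lies inside that span. What carries over to a next step computed alike is the barrier at B3LYP-D3(BJ)/def2-SVP plus the class's median, with an allowance of 0.9 kcal/mol, as an estimate of the barrier at B3LYP-D3(BJ)/def2-TZVP: no fewer than eight of ten counted steps lay within the allowance. Left as they are, this step's two barriers are 2.9 kcal/mol apart; counting the median in, the sum is 19.8 kcal/mol, the distance 0.4 kcal/mol: within the allowance. This step does not belong to the 52 steps counted.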